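Question: at what point on its path does the saddle point of the step `CC[CH:6]=[C:3]=O.CC(C(C)C)=[C:4]=[O:2]>>CC[C@@H:6]1[C:3](=O)[O:2]/[C:4]1=C(/C)C(C)C` lie, and where does it stand among the steps of its class? The bonds to be made are C6-C4 and C3-O2, each of them between the two molecules. In the same step C6-C3 drops to a single bond and C4-O2 drops to a single bond. Every link between atoms in the two starting molecules stays in the product, so the change at those two bonds is one of order.

The step drawn here, read from left to right, is a [2+2] cycloaddition of two ketenes to a 4-alkylidene beta-lactone (the diketene type).

The first molecule, `CC[CH:6]=[C:3]=O`, supplies C6 and C3. C3 is its middle carbon, doubly bonded to C6 and to an oxygen that carries no label. C6 carries an ethyl group and one hydrogen. The second molecule, `CC(C(C)C)=[C:4]=[O:2]`, supplies C4 and O2. C4 is its middle carbon, doubly bonded to O2 and to an unlabelled carbon, and that unlabelled carbon bears a methyl group and an isopropyl group. So C6-C4 joins the end carbon of the first molecule to the middle carbon of the second, and C3-O2 joins the middle carbon of the first molecule to the oxygen end of the second.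

The product, `CC[C@@H:6]1[C:3](=O)[O:2]/[C:4]1=C(/C)C(C)C`, holds a four-membered ring of three carbons and one oxygen. Going round that ring one meets C6, C3, O2 and C4. C6 is now a ring carbon that keeps its ethyl group and its hydrogen, and it is drawn as a stereocentre. C3 keeps its double bond to the unlabelled oxygen, which stands outside the ring. O2 is the ring oxygen, bonded to C3 and C4. C4 keeps its double bond to the unlabelled carbon, and that double bond also stands outside the ring, with the methyl and isopropyl groups on its outer carbon. At the reacting atoms, then, the ethyl group and a hydrogen sit on C6, the unlabelled oxygen sits on C3, and the methyl and isopropyl groups sit one atom away from C4.

How far a bond has come means the share that it has made of its change in Wiberg bond order between the path's two ends; energies are electronic, at B3LYP-D3(BJ)/def2-SVP, in the gas phase, counted from the complex of the two partners. This step's barrier is 21.4 kcal/mol and its reaction energy -29.5 kcal/mol. The saddle point in numbers: C6-C4 1.61 Å (bond order 0.77) and C3-O2 2.45 Å (bond order 0.14). 46%: so far, on the mean, the two forming bonds have come at the saddle point; over 251 steps of the class, computed alike, the median is 33%, and the middle eight tenths run from 26% to 44%: this step lies over the upper end of that span. Halved at the median of their reaction energies, -30.8 kcal/mol, these steps show a median of 28% at the saddle points of the more downhill half and of 39% in the other half: in this class the bonds have come less far at the saddle points of the more downhill steps; this step is of the less downhill half. Over 87 classes computed alike the classes' saddle points lie at a median of 27% in the most downhill third of the classes, by their median reaction energies (-107.9 kcal/mol to -31.5 kcal/mol), of 39% in the middle third and of 51% in the third at the uphill end (-9.5 kcal/mol to +39.7 kcal/mol); this step's class, at -30.8 kcal/mol, stands in the middle third; for related steps textbooks know this direction, the more downhill the earlier the saddle point, as the Hammond postulate. Of every 100 steps of this step's class 97 have the bond in C6-C4's place further along at the saddle point, 0 the one in C3-O2's place, and in 3 the two are level or no call can be made; in this step C6-C4 is the further along. In this step's class the bonds have come within 11 points of the class's median in eight of ten or more of the steps: so much to allow for on a next step of the class; less far the more downhill that next step is.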